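The bonds to make and break carry their atom labels in the reaction as drawn: `O=[S@@:5](C1OCCO1)[O:3][CH2:1][CH:4]=[CH2:6]>>O=[S@:5](C1OCCO1)([CH2:6][CH:4]=[CH2:1])=[O:3]`. As drawn, from left to right, this step is a [2,3] rearrangement of an allyl sulfinate to an allyl sulfone. The bond to be made is C6-S5, and the bond to be broken is C1-O3. In the reactant, S5 is a sulfur with three partners: a doubly bonded oxygen with no label, the singly bonded O3, and a carbon of a dioxolane ring. That ring has five members, and the carbon on S5 stands between its two oxygens. O3 links S5 to the allyl chain, in which C1 is a methylene, C4 a methine and C6 the terminal methylene of the C6-C4 double bond. In the product, C6 is a methylene bonded to S5, and C4 joins it to C1, now the terminal methylene. The C6-C4 bond drops to a single bond, and the C4-C1 bond rises to a double bond. O3 has lost its carbon partner, and the O3-S5 bond rises to a double bond. S5 then carries four partners: two doubly bonded oxygens, the ring carbon and C6. The level is B3LYP-D3(BJ)/def2-SVP throughout, and the kind of energy is electronic; a solvent model enters by single points alone, on the geometries optimised in the gas phase; each barrier stands above the reactant at its lowest located minimum. The barrier of this step is 34.2 kcal/mol in the gas phase, 32.5 kcal/mol in a conductor-like polarizable continuum model of toluene: the change of medium shifts the barrier by -1.7 kcal/mol. Taking the 96 counted steps of the class together, this change of medium moves the barrier by -1.7 kcal/mol in the median; -2.4 kcal/mol to -1.4 kcal/mol covers eight of ten steps; this step belongs to those counted and lies within that span. When a further step of the class is taken up, to get the barrier in the conductor-like model of toluene, take 1.7 kcal/mol off the one in the gas phase; the margin that goes with the estimate is 0.7 kcal/mol, the span's greatest distance from the median; what the margin covers is the shift's spread among the counted steps, not a model's error. For the step at hand, 34.2 kcal/mol less 1.7 kcal/mol gives 32.5 kcal/mol, the very value computed in the conductor-like model of toluene, to the tenth; had nothing been taken off, 1.7 kcal/mol would lie between the two.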